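Three species stand on each side of the drawn reaction: `C=C1CC[C@@]2(C)[C@H](C)CC=C([C@@H]3[C@@H]1CC[C@](C)(O)[C@H]3[OH:7])[C@H]2C.Cn1cc[n+:3]([C:4](C)=O)c1.CC(C)[C:2](=O)[O-:6]>>C=C1CC[C@@]2(C)[C@H](C)CC=C([C@@H]3[C@@H]1CC[C@](C)(O)[C@H]3[O:7][C:4](C)=O)[C@H]2C.CC(C)[C:2](=O)[OH:6].Cn1cc[n:3]c1`

On the left, the substrate carries a tertiary hydroxyl group and, on the neighbouring ring carbon, the secondary hydroxyl group O7-H7. The acetyl methylimidazolium holds the acetyl carbon C4 on the ring nitrogen N3 and bears a formal positive charge. The isobutyrate bears a formal negative charge on its carboxylate group, which is made up of C2 and O6 with a second oxygen. On the right, the acetyl group sits on O7 as an ester, the former H7 sits on O6 in the acid, and N3 belongs to a neutral methylimidazole. Reading across the arrow, O7-C4 forms, H7-O6 forms, C4-N3 breaks and O7-H7 breaks.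

What happens here is an acyl transfer from an acyl imidazolium ion to an alcohol, with a carboxylate taking the proton.

What barrier should such a step have? The forecaster was shown the structures, the bonds that change, the method and the questions, and no number. The forecaster pictured a contact ion pair as the reference minimum. It thought the electrostatic stabilisation of that pair would be strong in the gas phase, with nothing to screen it. The forecaster reasoned that charge would stay paired across the step, and that this would keep the cost in check. It judged the acetyl methylimidazolium to be a very strong acylating agent with a good neutral leaving group. From this the forecaster guessed a figure for the barrier.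

Where should the proton stand at the transition state? The forecaster reasoned that a free alkoxide would be much more basic than a carboxylate in the gas phase. The forecaster concluded that O7 could not give up H7 until O7 was substantially bonded to C4. It also expected the proton to be well advanced toward O6, since the alcohol oxygen would need to become nucleophilic. It expected H7 slightly closer to O6 than to O7, with both distances elongated.

How high is the barrier, then?

Energies and structures were produced by the neural network potential OrbMol v2. The potential mimics ωB97M-V with def2-TZVPD. Every electronic energy holds a correction from a small network trained on related steps at the potential's target DFT level. Counting starts at the starting minimum, with gas-phase electronic energy; at the start of the path the molecules lie together as a single complex.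

The calculation yields an activation barrier of 5.2 kcal/mol. The blind guess of 12.0 kcal/mol for the barrier came out 6.8 kcal/mol too high. Next comes a reaction energy of -22.1 kcal/mol, between the minima at either end, where the products remain together as one complex. The start is one located arrangement of the partners, in one conformer, which need not be the lowest.

What do the heavy atoms look like at the transition state? Bond orders are Wiberg values, taken from GFN2-xTB. The bond between the acetyl carbon and the ring nitrogen appears with C4-N3 at 1.46 Å at the start of the path and C4-N3 measuring 1.52 Å at the saddle. Its bond order comes out as a C4-N3 bond order of 0.82. On the oxygen side of the acetyl carbon, the optimised structures have O7-C4 measuring 1.36 Å at the product end and O7-C4 measuring 1.94 Å in the transition state, with an O7-C4 bond order of 0.32. The carboxylate contributes a C2-O6 bond order of 1.36.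

That leaves the proton. Around H7 the calculation finds an O7-H7 bond order of 0.44 and an H7-O6 bond order of 0.37.

On the side of the alcohol oxygen, the optimised structures show O7-H7 measuring 1.00 Å at the start of the path and O7-H7 measuring 1.16 Å at the saddle point. The forecast of 1.28 Å for O7-H7 was 0.12 Å too long.

On the side of the carboxylate oxygen, they show H7-O6 at 0.98 Å at the product end and H7-O6 measuring 1.25 Å at the saddle point. The guess of 1.15 Å for H7-O6 was 0.10 Å too short. Zero-point energy is left out of the electronic energies, and a hydrogen moves in this step. The path ends with the imidazole off the carbon, and a shallow adduct in between cannot be ruled out at the reference level.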